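Question: how does `CC/N=[C:1](\[OH:5])[CH2:4]C` split into `CC` and `CCN=C=O`, what does the transition state look like, and how high is the barrier?

The forecaster pictured a fragmentation through a small ring of reacting atoms. In the drawn structures the hydroxyl group on C1 carries H5, and C4 is the methylene carbon of the ethyl chain bonded to C1. The bond O5-H5 breaks, C4-C1 breaks, and C4-H5 forms, so the chain leaves as ethane. The reacting atoms C1, O5, H5 and C4 close a ring of four atoms at the transition state.

The forecaster reasoned that a hydrogen handed across so small a ring could not reach the straight arrangement that a transfer would want. It reasoned that two bonds would have to be given up in large part while their replacements were still incomplete, and it expected a very high barrier from these two points. The forecaster thought that the methyl group on C4 would help the carbon only slightly, and that the ethyl group on nitrogen would be a spectator. The forecaster judged that the bonds traded against each other should leave neither end of the path with a strong pull on the saddle point. The hydrogen was expected to sit between O5 and C4, somewhat closer to the oxygen that it leaves.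

Now the optimised structures, beginning with the hydrogen. At the start the hydroxyl group has an O5-H5 distance of 0.97 Å at the reactant end of the path. The saddle point has an O5-H5 distance of 1.36 Å at the transition state. On this bond, the forecast of 1.25 Å for O5-H5 was 0.11 Å too short, which counts as a hit. The other side of the hydrogen shows a C4-H5 distance of 1.33 Å. The forecast of 1.45 Å for C4-H5 was 0.12 Å too long, which counts as a hit. When ethane is complete the calculation finds a C4-H5 distance of 1.10 Å at the product end of the path. The carbon-carbon bond of the ring goes from a C4-C1 distance of 1.51 Å at the reactant end of the path to a C4-C1 distance of 1.88 Å at the transition state.

How far has each bond come? For what follows, bond orders are Wiberg bond orders in the IAO basis and charges are IAO charges, at B3LYP-D3(BJ)/def2-SVP. In these terms O5-H5 stands at 71% of its change in bond order at the transition state, and C4-H5 stands at 35% of its change in bond order. For the third bond, C4-C1 stands at 50% of its change in bond order. Over the set, the three forming and breaking bonds have made 52% of their change in bond order on average. As to where the saddle point lies on the path, the blind forecast that the transition state would be central holds: the saddle point is central.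

The carbon that receives the hydrogen carries a charge of -0.26 e on C4 at the reactant end of the path and a charge of -0.39 e on C4 at the transition state.

What remains is the height of the climb. On the convention, what follows is electronic energy at ωB97M-V/def2-TZVP on geometries from B3LYP-D3(BJ)/def2-SVP in the gas phase wherever nothing else is named, with each barrier counted from the minimum at the reactant end of the path. The computed path has an 80.6 kcal/mol barrier in electronic energy above the minimum at the reactant end of the path at ωB97M-V/def2-TZVP//B3LYP-D3(BJ)/def2-SVP in the gas phase. Set against this number, the blind forecast of 68.0 kcal/mol for the barrier in electronic energy above the minimum at the reactant end of the path at ωB97M-V/def2-TZVP//B3LYP-D3(BJ)/def2-SVP in the gas phase was 12.6 kcal/mol too low.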